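How high is the pass between these two molecules and their bicyclic adduct? Let us put the step on the board: `C/[CH:6]=[N+:2]1/CCC(=O)[N-:7]1.[CH2:5]=[O:8]>>C[C@@H:6]1[N:2]2CCC(=O)[N:7]2[CH2:5][O:8]1`. The step drawn here, read from left to right, is a 1,3-dipolar cycloaddition of an azomethine imine to a carbonyl group. Partner A is `C/[CH:6]=[N+:2]1/CCC(=O)[N-:7]1`, which bears N2, C6 and N7, and partner B is `[CH2:5]=[O:8]`, which bears C5 and O8.

We begin with what the drawing tells us. In partner A, C6 carries a methyl group and a hydrogen, and it is double-bonded to N2, which bears the positive formal charge. N7 bears the negative formal charge; it is bonded to N2 and to the carbonyl carbon of the five-membered ring. Partner B is just C5 double-bonded to O8, with two hydrogens on C5.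

Two bonds form: C6-O8 and N7-C5. C6-N2 drops to a single bond, and O8-C5 drops to a single bond. The product has two fused five-membered rings.

Three questions are open. Does the path run through an intermediate, or do the bonds change in one stage? How far have they come at the saddle point? Which partner gives electrons?

On the path itself, along the path the bonds change in one stage. The optimised saddle point has 2.03 Å for C6-O8 and 1.89 Å for N7-C5 at the transition state. In the product we find a C6-O8 distance of 1.43 Å at the product end of the path and an N7-C5 distance of 1.45 Å.

To follow the bonding we need a measure: by bond order is meant the Wiberg bond order in the IAO basis, by charge the IAO charge, at B3LYP-D3(BJ)/def2-SVP. With that in hand, the bond order of C6-O8 at the transition state, 0.32, is smaller than that of N7-C5, 0.51. Of the two double bonds that react, the structure shows a C6-N2 bond order of 1.42 at the transition state and an O8-C5 bond order of 1.43. Across the forming bonds, on average the two forming bonds stand at 41% of their change in bond order, and the transition state is central.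

Now the electrons. Looking at the frontier orbitals, the gap from the HOMO of partner A to the LUMO of partner B at B3LYP-D3(BJ)/def2-SVP, 4.7 eV, is smaller than the gap from the HOMO of partner B to the LUMO of partner A at B3LYP-D3(BJ)/def2-SVP, 6.0 eV. In the calculation, partner A has given up 0.22 e of charge at the transition state.

That leaves the height of the pass. Unless something else is named, barriers are counted from the complex of the two partners and given in electronic energy, in the gas phase, at ωB97M-V/def2-TZVP//B3LYP-D3(BJ)/def2-SVP. The calculation gives a 10.7 kcal/mol barrier at ωB97M-V/def2-TZVP//B3LYP-D3(BJ)/def2-SVP in the gas phase, in electronic energy, above the complex of the two partners. And where does the step end? The adduct lies at a -22.1 kcal/mol reaction energy at ωB97M-V/def2-TZVP//B3LYP-D3(BJ)/def2-SVP in the gas phase, in electronic energy, between the minima at the two ends of the path.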